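Notes to self, starting from the drawing. `C/[N:9]=[N+:3](\C)[N-:2]C(=O)C(F)(F)F` and `C/[N:9]=[N+:3](\C)[N-:2]C(=O)OC` are both chains of three nitrogens, N9, N3 and N2, with a methyl group on N9 and another on N3. The one difference is the group on N2: trifluoroacetyl in the first, methoxycarbonyl in the second. The partner in both is `[CH2:7]=[CH:6]C(=O)OC`, with the ester group on C6 and a methylene end at C7. N2-C7 forms and N9-C6 forms, closing a ring of five atoms, and C6-C7 and N9-N3 each drop to a single bond. The varied group therefore sits directly on an atom that gains a bond. Both transition states are exo, with the carbonyl of the ester group on C6 s-trans to the C6-C7 double bond.

The forecaster reasoned that the methoxy oxygen would donate back into its carbonyl and temper the pull on N2. The trifluoroacetyl group was expected to drain N2 far more through the trifluoromethyl group beside its carbonyl. That should weaken the interaction at N2-C7 and raise the barrier. The forecaster concluded that the methoxycarbonyl member would have the lower barrier, and it guessed a figure for the gap.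

For the energies, barriers are counted from the separated molecules; unless something else is named they are given in electronic energy, in the gas phase, at ωB97M-V/def2-TZVP//B3LYP-D3(BJ)/def2-SVP. On the order of the two members, the blind forecast that the methoxycarbonyl member would have the lower barrier holds: the barrier in electronic energy above the separated molecules at ωB97M-V/def2-TZVP//B3LYP-D3(BJ)/def2-SVP in the gas phase for the trifluoroacetyl member, 6.5 kcal/mol, is higher than that for the methoxycarbonyl member, 5.0 kcal/mol. The blind forecast of 2.0 kcal/mol for the gap by which the methoxycarbonyl member would lie below the other, both barriers taken in electronic energy above the separated molecules at ωB97M-V/def2-TZVP//B3LYP-D3(BJ)/def2-SVP in the gas phase, came out 0.5 kcal/mol too large, which counts as a hit. Going from one member to the other, the barrier in electronic energy above the separated molecules at ωB97M-V/def2-TZVP//B3LYP-D3(BJ)/def2-SVP in the gas phase of the methoxycarbonyl member lies 1.5 kcal/mol below that of the trifluoroacetyl member.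

Now the transition states themselves, where bond orders are Wiberg bond orders in the IAO basis and charges are IAO charges, at B3LYP-D3(BJ)/def2-SVP. The varied group stands on N2. The next question is what that atom carries. The charge on N2 at the transition state of the trifluoroacetyl member, -0.23 e, is more positive than that at the transition state of the methoxycarbonyl member, -0.26 e.

Then the two forming bonds, N2-C7 and N9-C6, and the other reacting atoms. The two members are about the same in the mean share of their change in bond order that the two forming bonds have made, the charge on N9, the charge on C6, the charge on C7 and the synchronicity, all at the transition state. For the position along the path, the transition state is central in both members.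

Next, the end of the step, with the ring closed. Here the reaction energy in electronic energy between the separate, relaxed molecules of the two sides at ωB97M-V/def2-TZVP//B3LYP-D3(BJ)/def2-SVP in the gas phase for the methoxycarbonyl member, -42.6 kcal/mol, is higher than that for the trifluoroacetyl member, -44.2 kcal/mol.

Last, the pair at the geometry's own level: the barrier in electronic energy above the separated molecules at B3LYP-D3(BJ)/def2-SVP in the gas phase for the trifluoroacetyl member, -1.4 kcal/mol, and that for the methoxycarbonyl member, -1.6 kcal/mol, are about the same.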